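How far, and which way, does the barrier of this step move between two kinds of calculation?

Begin with the drawing: in `C=[C:3](C)[N:2](N)[C:4](O)=[O:8]>>C=[C:3](C)[O:8]/[C:4](O)=[N:2]/N`, N2 carries an amino group and is bonded to both C3 and C4. A carbon-oxygen bond forms, a carbon-nitrogen bond breaks, a carbon-nitrogen single bond becomes a double bond and a carbon-oxygen double bond becomes a single bond: this step and the other members of its class, steps that start from one molecule, taken from two public data sets and computed anew, share this pattern of bonds. For the class it counts which bonds change and which of them share an atom, nothing else in the molecule; no member has more than 10 non-hydrogen atoms.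

The reactant is one open-chain molecule built around N2, a nitrogen with three neighbours: the nitrogen of the amino group, the alkene carbon C3 and the carbonyl carbon C4. C3 carries a methyl group and is doubly bonded to a methylene end. C4 carries a hydroxyl group and the doubly bonded oxygen O8. Along the chain, O8 and C3 are separated by C4 and N2. In this step C3-O8 forms and N2-C3 breaks, while N2-C4 rises to a double bond and C4-O8 drops to a single bond. At the saddle point the reacting atoms C3, N2, C4 and O8 form a ring of four atoms. The product is an open chain with O8 as the new link between C3 and C4: C3 now bears O8 along with its methyl group and methylene end, C4 bears O8, the hydroxyl group and the double bond to N2, and N2 bears that double bond and the amino group.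

Gas phase, electronic energies, barriers from the minimum at the reactant end of the path; the geometries come from B3LYP-D3(BJ)/def2-SVP. Between M06-2X/def2-TZVP and ωB97M-V/def2-TZVP this step's barrier moves by -2.4 kcal/mol: from 72.4 kcal/mol to 70.0 kcal/mol. Eight of ten of the 122 steps of its class computed alike show a move between -3.6 kcal/mol and -1.6 kcal/mol, with a median of -2.3 kcal/mol: this step lies inside that span. What carries over to a next step computed alike is the barrier at M06-2X/def2-TZVP plus the class's median, with an allowance of 1.3 kcal/mol, as an estimate of the barrier at ωB97M-V/def2-TZVP: eight of ten or more of the counted steps lay inside. If nothing is added, this step's barrier at M06-2X/def2-TZVP is 2.4 kcal/mol off the one at ωB97M-V/def2-TZVP; with the median added the sum reads 70.1 kcal/mol and misses by 0.1 kcal/mol: within the allowance. This step belongs to the 122 steps counted.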